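The bonds that have to be made and broken stand in `N[CH:2]([C-:1]=[NH2+:4])[C:7](=O)O>>N/[CH:2]=[C:1](\[C:7](=O)O)[NH2:4]`. C7-C1 forms. C7-C2 breaks. A carbon-carbon bond forms, a carbon-carbon bond breaks, a carbon-carbon single bond becomes a double bond and a carbon-nitrogen double bond becomes a single bond: this pattern the step shares with the other members of its class, steps that start from one molecule, all from a public data set, all recomputed at one level. The class takes in which changing bonds share an atom and leaves out all else in a structure; in size the members go up to 9 non-hydrogen atoms.

The reactant, `N[CH:2]([C-:1]=[NH2+:4])[C:7](=O)O`, is one open-chain molecule with a backbone of three carbons. Its middle carbon is C2, which bears one hydrogen, an amino group and two carbon neighbours, C1 and C7. C7 is the carbon of a carboxylic acid group, with one doubly bonded oxygen and one hydroxyl oxygen, and it is attached to the chain at C2. C1 stands at the other end of the chain: it carries no hydrogen, has a formal negative charge, and is bound to two atoms, C2 and N4. N4 is doubly bonded to C1, carries two hydrogens and has a formal positive charge, so the two formal charges sit on adjacent atoms and the molecule as drawn is neutral overall. C1 and C7 are joined through C2 alone in the reactant. At the saddle point, C1, C2 and C7 form a ring of three atoms, and N4 lies outside it. C1-N4 drops to a single bond and C1-C2 rises to a double bond. The product, `N/[CH:2]=[C:1](/[NH2:4])[C:7](=O)O`, is new in that carbon-carbon double bond: C1 now bears the carboxylic acid group and the amino group of N4, C2 bears a hydrogen and its amino group, and no atom carries a formal charge.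

The two barriers are taken from the minimum at the reactant end of the path; one level serves throughout, B3LYP-D3(BJ)/def2-SVP, for geometries and harmonic frequencies too; free energies are for an ideal gas at 1 atm, 298.15 K; in this class one molecule passes through the saddle point. The Gibbs free energy of activation is the electronic barrier plus the changes in zero-point energy and thermal enthalpy, plus the entropy term, which is minus the temperature times the change in entropy. A correction of -1.6 kcal/mol leads from this step's barrier of 29.4 kcal/mol in electronic energy to 27.8 kcal/mol in free energy. 114 steps of the class are counted: their median correction is -1.3 kcal/mol, and four of five run from -2.2 kcal/mol to -0.5 kcal/mol; this step's correction lies inside that range. A margin of 0.9 kcal/mol around the electronic barrier less 1.3 kcal/mol took in at least four in five of these steps: keep it for a further step. On this step the rule predicts 28.1 kcal/mol, the calculation finds 27.8 kcal/mol, 0.3 kcal/mol away, inside the margin.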